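Let us start at the reactant end of the path, with the open chain as drawn, and keep the labels in view: `O=[C:2]=[CH:1]/[CH:6]=[C:9](/c1cccc(Cl)c1)[CH:4]=[CH2:3]>>O=[C:2]1[CH2:3][CH:4]=[C:9](c2cccc(Cl)c2)[CH:6]=[CH:1]1`. The step drawn here, read from left to right, is a six-electron ring closure of a dienylketene to a cyclohexa-2,4-dienone.

Read the chain with me from one end to the other. C2 is the ketene carbon, double-bonded to oxygen and to C1. C1 is joined to C6, C6 is double-bonded to C9, and C9 carries the chlorophenyl group as well as C4. C4 is double-bonded to C3, the methylene end of the chain. So the two ends of the open chain are C2 and C3.

Now turn to the right-hand side. The drawn product holds a six-membered ring with a ketone carbon in it. Walk round that ring and you pass C2, C3, C4, C9, C6 and C1. C3 carries two hydrogens on both sides of the arrow, and C1, C6 and C4 carry one each, so no hydrogen moves. The chlorophenyl group stays on C9.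

What has to change, then? C2-C3 forms. C1-C6 rises to a double bond and C9-C4 rises to a double bond. C2-C1 drops to a single bond, C6-C9 drops to a single bond and C4-C3 drops to a single bond.

Two conventions, and then we walk the path. The bond orders are of Wiberg's kind, in the IAO basis. Energies are given in electronic energy at B3LYP-D3(BJ)/def2-SVP in the gas phase, unless something else is named, and a barrier is counted from the minimum at the reactant end of the path.

Take the pair C2 and C3. Where do they stand at a first point on the path? At 6% of the stretch of the path in which the bonds change the electronic energy at B3LYP-D3(BJ)/def2-SVP in the gas phase is 3.4 kcal/mol above the minimum at the reactant end of the path, with C2-C3 at 2.52 Å (bond order 0.08).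

Where does the transition state lie? The transition state comes at 39% of the stretch of the path in which the bonds change.

And how high is it? The calculation gives a 6.8 kcal/mol barrier in electronic energy above the minimum at the reactant end of the path at B3LYP-D3(BJ)/def2-SVP in the gas phase. Beside it stands a 10.7 kcal/mol barrier in electronic energy above the minimum at the reactant end of the path at ωB97M-V/def2-TZVP//B3LYP-D3(BJ)/def2-SVP in the gas phase.

How far have the bond changes come at that saddle point? Judged by how far the bond changes have come, the transition state is early.

How many stages does the path have? The path runs in one stage.

And where on the stretch is the new bond midway through its change? C2-C3 reaches half of its change at 55% of the stretch of the path in which the bonds change.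

Stay with C2 and C3 and go on along the stretch. At 96% of the stretch of the path in which the bonds change the electronic energy at B3LYP-D3(BJ)/def2-SVP in the gas phase is 20.5 kcal/mol below the minimum at the reactant end of the path, with C2-C3 at 1.64 Å (bond order 0.91).

At 96% of that stretch the path is not yet at its end: the energy there lies 7.7 kcal/mol above the minimum at the product end of the path. The step as a whole has a reaction energy in electronic energy between the minima at the two ends of the path at B3LYP-D3(BJ)/def2-SVP in the gas phase that comes to -28.2 kcal/mol.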